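`C/[N:7]=[N+:3](\C)[N-:6]c1ccccc1Cl.Cl[C:2]#[CH:1]`

The ring of atoms in which the bonds change has five members at the saddle point: N7, N3, N6, C1 and C2. The step is drawn as `C/[N:7]=[N+:3](\C)[N-:6]c1ccccc1Cl.Cl[C:2]#[CH:1]>>C[N:7]1[N:3](C)[N:6](c2ccccc2Cl)[CH:1]=[C:2]1Cl`.

As drawn, from left to right, this step is a 1,3-dipolar cycloaddition of an azimine to an alkyne.

What is the nitrogen partner? The azimine `C/[N:7]=[N+:3](\C)[N-:6]c1ccccc1Cl` is an open chain of three nitrogen atoms, N7, N3 and N6. A double bond joins N7 to N3, and a single bond joins N3 to N6. N3 carries the formal positive charge and N6 the formal negative charge.

Which groups sit on that chain? N7 bears a methyl group, and N3, the middle atom, bears a methyl group too. N6 bears a phenyl ring. That ring has a chlorine atom on the carbon adjacent to the ring carbon bonded to N6, which places this chlorine-bearing carbon two bonds away from the ring carbon's neighbour N6 on the aromatic side.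

What is the other partner? The alkyne `[CH:1]#[C:2]Cl` has only two carbon atoms, C1 and C2, joined by a triple bond. C2 bears a chlorine atom and C1 bears a hydrogen atom. Each reacting carbon of this partner thus carries exactly one substituent, and the two substituents differ.

Which new bonds form, and between which atoms? Two bonds form, N7-C2 and N6-C1, and each joins a nitrogen atom to a carbon atom. The methyl-bearing end of the chain meets the carbon that bears chlorine. The end with the chlorophenyl group meets the carbon that bears hydrogen.

What becomes of the bonds already present? N7-N3 drops to a single bond. C2-C1 drops to a double bond, with the chlorine still on C2 and the hydrogen still on C1. N3-N6 is drawn as a single bond on both sides of the arrow.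

What does the product look like? In `C[N:7]1[C:2](Cl)=[CH:1][N:6](c2ccccc2Cl)[N:3]1C` the atoms N7, N3, N6, C1 and C2 form a closed ring, and the drawn structure carries no formal charges. N7, N3 and N6 each have three single bonds: N7 to its methyl group, N3 and C2; N3 to its methyl group, N7 and N6; N6 to the chlorophenyl group, N3 and C1.

How far a bond has come means the share that it has made of its change in Wiberg bond order between the path's two ends; energies are electronic, at B3LYP-D3(BJ)/def2-SVP, in the gas phase, counted from the complex of the two partners.

The barrier comes to 14.8 kcal/mol, the reaction energy to -57.4 kcal/mol.

The saddle point has N7-C2 at 2.15 Å (bond order 0.32) and N6-C1 at 2.13 Å (bond order 0.34).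

There the two forming bonds have come 31% of their way on the mean; in its class, 158 steps computed alike, the median is 30% and eight of ten lie between 28% and 32%: this step lies at the upper edge of that span, within a point of its end.

Of these steps the half with a reaction energy of -51.5 kcal/mol or under has its saddle points at a median of 29%, the other half at 30%: within a point of each other: in this class the two halves do not part; this step is of the more downhill half.

Its class beside two others computed alike, in the order of their median reaction energies; each gives that median and the median of how far the bonds have come at the saddle points: this step's own class, 158 steps: -51.5 kcal/mol, 30%; 195 steps of the kind a rearrangement of an isocyanide to a nitrile: -19.3 kcal/mol, 61%; 143 steps of the kind a [2+2] cycloreversion of a beta-lactone to a ketene and a carbonyl compound: +25.4 kcal/mol, 62%.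

Eight of ten or more of the steps of this step's class keep within 2 points of its median; allow for as much on a next step of the class.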